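`N[C:8](=O)[NH:5][O:9][CH2:3][NH2:6]`

Let me start with the ring. Five atoms take part: C3, H3, C8, N5 and O9. I read them off `N[C:8](=O)[NH:5][O:9][CH2:3][NH2:6]`. C3 carries H3. C3 is bonded to O9, O9 to N5, and N5 to the carbonyl carbon C8. The gap in the ring lies between H3 and C8. N6 sits on C3 as an amino group, outside the ring.

Now the products. They are `[O:9]([NH-:5])[CH:3]=[NH2+:6]` and `N[CH:8]=O`. I compare them with the reactant, bond by bond. C3-H3 breaks. C8-H3 forms. N5-C8 breaks. So H3 crosses the ring from one carbon to the other, and the carbamoyl end leaves with it as formamide. What stays is a chain of four heavy atoms with a formal negative charge on N5 and a formal positive charge on N6. C3-N6 rises to a double bond as drawn.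

My questions are these. Where do the three bonds stand in the middle of the path? Does H3 leave C3 as it arrives at C8, or are these separate events? Where does the transition state lie? How high is the barrier? What does the far end look like?

I need conventions before any number. On energies: unless something else is named, an energy here is an electronic energy at B3LYP-D3(BJ)/def2-SVP in the gas phase, and a barrier is counted from the minimum at the reactant end of the path. On the bonds: by bond order is meant the Wiberg bond order in the IAO basis, by charge the IAO charge.

I go to the middle and look at H3 and its two carbons, then at the link between N5 and C8. The calculation gives a clear view of the molecule there: 50% into the stretch of the path in which the bonds change, the electronic energy at B3LYP-D3(BJ)/def2-SVP in the gas phase stands at 25.8 kcal/mol above the minimum at the reactant end of the path; C8-H3 is 2.07 Å long (bond order 0.03), N5-C8 is 1.64 Å long (0.84), C3-H3 is 1.11 Å long (0.90).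

Next I settle the hydrogen question. I want to know how the old bond to H3 and the new one relate. According to the calculation, along the path C3-H3 and C8-H3 change together.

Then the overall form of the route. The calculation finds that the path runs in two stages through a single transition state, with no minimum between them.

Now the saddle point. Where is it on this stretch? By the calculation, the transition state lies at 74% of the stretch of the path in which the bonds change.

How high is it? For the path itself the calculation gives a barrier of 66.0 kcal/mol in electronic energy above the minimum at the reactant end of the path at B3LYP-D3(BJ)/def2-SVP in the gas phase. With the second method on the same geometry it gives a barrier of 72.7 kcal/mol in electronic energy above the minimum at the reactant end of the path at ωB97M-V/def2-TZVP//B3LYP-D3(BJ)/def2-SVP in the gas phase.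

One thing is left: the product end. I look once again at H3 between its two carbons, and at the distance from N5 to C8. The calculation places the atoms as follows: 100% into the stretch of the path in which the bonds change, the electronic energy at B3LYP-D3(BJ)/def2-SVP in the gas phase stands at 52.5 kcal/mol above the minimum at the reactant end of the path; C8-H3 is 1.12 Å long (bond order 0.87), N5-C8 is 2.38 Å long (0.12), C3-H3 is 2.11 Å long (0.03).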